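I begin with what changes, and here is the whole step: `O=C(Nc1ccc(F)c(Cl)c1)N1C[C@H]2C[C@@H]1C[C:6]2=[O:1].[RuH:3]<-1<-2<-3<-4<-56(<-[NH:5](CC[O]6)C)<-[cH]6[c]1(C)[cH]2[c]5([cH]4[c]36C)C>>O=C(Nc1ccc(F)c(Cl)c1)N1C[C@H]2C[C@@H]1C[C@H:6]2[OH:1].[Ru:3]<-1<-2<-3<-4<-56([N:5](CC[O]6)C)<-[cH]6[c]1(C)[cH]2[c]5(C)[cH]4[c]63C`. As drawn, C6-H3 and O1-H5 form while Ru3-H3 and N5-H5 break. Coordinates and energies were produced by OrbMol v2 (a neural network potential). Now I read the drawing, metal first. An arrow shows a ligand atom that lends electrons to the metal, and neighbouring carbons with arrows are held side-on as one unit. The ligands of Ru3 at the start include mesitylene and an amino alkoxide. The alkoxide arm ties its oxygen to Ru3 and its nitrogen, N5, to the same metal. N5 also carries a methyl group and H5. H3 sits on Ru3 as a hydride. Now the other partner. C6 is the carbonyl carbon of a bridged bicyclic ketone, and O1 is its oxygen. The ring nitrogen of that bicycle carries a urea, which ends in a chlorofluorophenyl group. That end of the molecule stays untouched. In the final form, C6 holds the former H3, O1 holds the former H5, and the ketone has become a secondary alcohol. N5 stays on Ru3 without its hydrogen. What happens here is a transfer of two hydrogens, one from ruthenium and one from nitrogen, to a carbonyl group. I see a ruthenium hydride and an amine hydrogen, both aimed at one carbonyl.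

The drawing leaves me questions. Do the partners stay together at the ends? How far has each hydrogen travelled at the top of the barrier? Do they leave in one stretch? What does the step cost?

At the start and at the end the two drawn molecules lie together as a single complex. No bond lengths are given for the start and the end, as too few were checked. At the top of the barrier I take the hydride first. C6-H3 is 1.20 Å at the top of the barrier, and Ru3-H3 reads 1.95 Å at the top of the barrier. Then I take the proton. N5-H5 reads 1.14 Å at the top of the barrier, and at the top of the barrier O1-H5 measures 1.38 Å. The hydride still bridges metal and carbon at the saddle point, nearer to carbon, while the proton is on the move. The angle Ru3-H3-C6 is 152° at the top of the barrier, and the angle N5-H5-O1 measures 171° at the top of the barrier. O1-C6 is 1.33 Å at the top of the barrier, and Ru3-N5 is 2.11 Å at the top of the barrier. A stop on the way, at an ion pair in which only the hydride has moved, is not ruled out by this method, and it would mean a second saddle point.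

Now I turn to the energies. OrbMol v2 aims to copy ωB97M-V/def2-TZVPD, and a small network trained at this level on similar steps corrected its electronic energies. The electronic energies hold no zero-point energy, while a hydrogen moves in this step. Barriers are counted from the starting form, in gas-phase electronic energy. I get an 11.6 kcal/mol barrier. The barrier starts from one conformer and arrangement of the partners, and a lower one may exist. For the final form, I note one last figure. The end lies at -0.3 kcal/mol against the start, which counts as level.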